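Bonds to make in `CO[c:7]1o[cH:1][cH:6][cH:5]1.CCOC(=O)C[CH:4]=[O:3]>>CCOC(=O)C[C@@H:4]1[C@@:7]2(OC)O[C@H:1]([CH:6]=[CH:5]2)[O:3]1`: C7-C4 and C1-O3. I write those two down and look at what else moves. C4-O3 drops to a single bond. C5-C6 rises to a double bond. C7-C5 drops to a single bond, and C6-C1 drops to a single bond. The drawn product gives me the shape: C7 and C1 end up bridged three ways, by the ring oxygen, by C5-C6 and by C4-O3.

Now the pair. The furan partner is `CO[c:7]1[cH:5][cH:6][cH:1]o1` in both reactions, with its methoxy group on C7. The aldehyde partner is what changes. In the ethoxycarbonyl member it is `CCOC(=O)C[CH:4]=[O:3]`. In the 3-furyl member it is `[O:3]=[CH:4]Cc1ccoc1`. Each has a methylene bonded to C4, and the varied group is bonded to that methylene. The group sits on no atom that gains a bond. It does sit on a neighbour of one. What does this swap do to the barrier? Does it reach the bonds at the transition state? Does it reach the end of the step?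

I need energies now, and I fix my terms for them: unless something else is named, an energy here is an electronic energy at ωB97M-V/def2-TZVP on geometries from B3LYP-D3(BJ)/def2-SVP in the gas phase and a barrier is counted from the separated molecules. For this pair, going from the 3-furyl member to the ethoxycarbonyl member lowers the barrier in electronic energy above the separated molecules at ωB97M-V/def2-TZVP//B3LYP-D3(BJ)/def2-SVP in the gas phase by 3.1 kcal/mol, from 24.5 kcal/mol to 21.4 kcal/mol.

Next I look at the two transition states. Each is endo, its reacting atoms forming a ring of six atoms. I fix my terms for bonds and atoms too. The charges are IAO charges and the bond orders are of Wiberg's kind, in the IAO basis, at B3LYP-D3(BJ)/def2-SVP. The methylene stands on C4. The bond to ask about next is C7-C4. How far has it come in each member? Then C1-O3: how far has that one come? And what charge sits on C7, C1, C4 and O3? I take these questions as one set. The two members are about the same in the share of its change in bond order that C7-C4 has made, the share of its change in bond order that C1-O3 has made, the charge on C7, the charge on C1, the charge on C4 and the charge on O3, all at the transition state.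

I stay with the ethoxycarbonyl member for a moment. Which of its two new bonds has come further? C7-C4 is further along than C1-O3 at the transition state of the ethoxycarbonyl member. Where on the path does each saddle point stand? The transition state is central in both members.

Now the end of the step: `CCOC(=O)C[C@H]1O[C@H]2C=C[C@]1(OC)O2` for the ethoxycarbonyl member and `CO[C@]12C=C[C@H](O[C@@H]1Cc1ccoc1)O2` for the 3-furyl member. How does each stand against its separated molecules? The reaction energy in electronic energy between the separate, relaxed molecules of the two sides at ωB97M-V/def2-TZVP//B3LYP-D3(BJ)/def2-SVP in the gas phase for the ethoxycarbonyl member, -3.1 kcal/mol, is lower than that for the 3-furyl member, -1.7 kcal/mol.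

One check remains. What do the two barriers look like at the level of the geometries? The barrier in electronic energy above the separated molecules at B3LYP-D3(BJ)/def2-SVP in the gas phase for the 3-furyl member, 21.7 kcal/mol, is higher than that for the ethoxycarbonyl member, 17.3 kcal/mol.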